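The forecaster could see the structures and the bonds that change, and it could see no number of the calculation. It knew the level and the medium as well, but it had no energy, no length and no charge to go on.

The step on the page is `[N-:7]=[N+:6]=[O:2].CN(C)C(=O)[CH:8]=[C:4](C)C>>CN(C)C(=O)[C@H:8]1[N:7]=[N:6][O:2][C:4]1(C)C`. The step drawn here, read from left to right, is a 1,3-dipolar cycloaddition of nitrous oxide to an alkene. Partner A is `[N-:7]=[N+:6]=[O:2]`, which bears O2, N6 and N7, and partner B is `C[C:4](C)=[CH:8]C(=O)N(C)C`, which bears C4 and C8. Two bonds form, O2-C4 and N7-C8, and the product carries a ring of five atoms. That ring runs from C4 through C8, N7, N6 and O2 back to C4. In it C8 bears the dimethylamide group and C4 bears two methyl groups.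

How high a barrier should one look for? The forecaster judged that strong multiple bonds of little polarizability would make partner A a reluctant reactant. It reasoned that the product would offer little in return, with a weak nitrogen-oxygen single bond in the new ring. The forecaster thought that the amide group would activate the double bond only mildly, and it reasoned that the dimethylamino nitrogen would feed electron density back. The two methyl groups on C4 should also impede the oxygen on its way in. The forecaster concluded that the climb would be hard, and it guessed a figure for the barrier.

What should the transition state look like? The forecaster assumed that the two new bonds would differ in length. It took N7 for the nucleophilic end of the dipole, probably wrongly, as in nitrous oxide that end is usually held to be the oxygen, and it reasoned that N7 would reach for C8, the carbon free of methyl groups. It expected O2 to stand at a greater distance from C4, the carbon with the methyl groups, and it guessed one length for each bond. The forecaster reasoned from the barrier and the driving force that the transition state should be central on the path, neither early nor late.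

What joins the two ends of the path? The path has a single stage. The transition state is s-cis: the carbonyl oxygen of the group on C8 stands on the same side of its bond to C8 as the double bond C4-C8. The reacting atoms form a ring of five atoms.

How far apart are the atoms of the new bonds at that point? The optimised structure has O2-C4 measuring 2.07 Å at the transition state. The forecast of 2.35 Å for O2-C4 turned out 0.28 Å too long. The calculation also has N7-C8 measuring 2.04 Å. The forecast of 2.05 Å for N7-C8 turned out 0.01 Å too long, which counts as a hit. The ring itself has O2-C4 measuring 1.47 Å at the product end of the path and N7-C8 measuring 1.48 Å.

How much bonding is there at the saddle point? The charges are IAO charges and the bond orders are of Wiberg's kind, in the IAO basis, at B3LYP-D3(BJ)/def2-SVP. The two new bonds show a bond order of 0.33 for O2-C4 at the transition state and a bond order of 0.43 for N7-C8. Around them stand a bond order of 1.38 for O2-N6, a bond order of 1.38 for C4-C8 and a bond order of 2.08 for N7-N6. O2-C4 stands at 37% of its change in bond order, and N7-C8 stands at 45% of its change in bond order. On average the two forming bonds stand at 41% of their change in bond order. The blind forecast that the transition state would be central holds: this is a central transition state.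

Does charge pass between the partners? Partner A has taken up 0.18 e of charge at the transition state, and partner B has given up 0.18 e of charge at the transition state. On the alkene carbons, the computed structures have C4 with a charge of 0.09 e at the reactant end of the path and C8 with a charge of -0.24 e. The saddle point has C4 with a charge of 0.14 e at the transition state and C8 with a charge of -0.19 e. Which pair of frontier orbitals stands closer? The gap from the HOMO of partner A to the LUMO of partner B at B3LYP-D3(BJ)/def2-SVP, 8.7 eV, is larger than the gap from the HOMO of partner B to the LUMO of partner A at B3LYP-D3(BJ)/def2-SVP, 5.9 eV.

What does the climb cost? Here the level is ωB97M-V/def2-TZVP//B3LYP-D3(BJ)/def2-SVP in the gas phase, energies are told in free energy (harmonic, 1 atm) and a barrier is measured from the complex of the two partners, save where something else is named. The saddle point can be split into its two distorted partners. The 35.6 kcal/mol of electronic energy to distort partner A, the 10.2 kcal/mol of electronic energy to distort partner B and the electronic interaction energy of -23.2 kcal/mol between them add up to the barrier of 22.6 kcal/mol in electronic energy above the separated molecules at B3LYP-D3(BJ)/def2-SVP in the gas phase. Between the ends of the path the calculation has a reaction energy that comes to 1.8 kcal/mol in free energy (harmonic, 1 atm) between the minima at the two ends of the path at ωB97M-V/def2-TZVP//B3LYP-D3(BJ)/def2-SVP in the gas phase. The climb itself comes out as a barrier of 36.1 kcal/mol in free energy (harmonic, 1 atm) above the complex of the two partners at ωB97M-V/def2-TZVP//B3LYP-D3(BJ)/def2-SVP in the gas phase. The blind forecast of 37.0 kcal/mol for the barrier in free energy (harmonic, 1 atm) above the complex of the two partners at ωB97M-V/def2-TZVP//B3LYP-D3(BJ)/def2-SVP in the gas phase turned out 0.9 kcal/mol too high, which counts as a hit.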